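On the left of `C[C@@:6]1([C:3](=O)c2ccco2)[CH:4]=[CH:8][CH:7]=[CH:5]1>>C[C:6]1=[CH:5][CH:7]=[CH:8][C@H:4]1[C:3](=O)c1ccco1`, C6 is the ring carbon that carries both substituents: a methyl group and the carbonyl carbon C3. C3 bears a doubly bonded oxygen and a furan ring, attached through the furan carbon next to the ring oxygen. C6 has four carbon neighbours and no hydrogen, and despite its stereo mark it is not a stereocentre, since only the atom labels tell its ring branches apart. Its ring neighbours are C4 and C5. C4 is doubly bonded to C8, C5 is doubly bonded to C7, and C8 and C7 are joined by a single bond; each of these four ring atoms bears one hydrogen. The five-membered ring consists of C6, C4, C8, C7 and C5. The step drawn here, read from left to right, is a [1,5]-sigmatropic shift of an acyl group around a cyclopentadiene ring.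

The two structures are isomers, and neither carries a formal charge. The C3-C6 bond breaks and the C3-C4 bond forms, so C3 passes from C6 to its ring neighbour C4. C3 keeps its oxygen and its furan ring throughout, and the methyl group remains on C6. Within the ring, C4-C8 drops to a single bond and C7-C5 drops to a single bond, while C6-C5 rises to a double bond and C8-C7 rises to a double bond. In the product `C[C:6]1=[CH:5][CH:7]=[CH:8][C@H:4]1[C:3](=O)c1ccco1`, the stereocentre is C4, which bears its original hydrogen and the acyl group, while C6, now doubly bonded to C5, bears the methyl group as its one substituent.

In this class one molecule passes through the saddle point; level, geometries and harmonic frequencies: B3LYP-D3(BJ)/def2-SVP; an ideal gas, 298.15 K, 1 atm; barriers count from the reactant at its lowest located minimum. The Gibbs free energy of activation is the electronic barrier plus the changes in zero-point energy and thermal enthalpy, plus the entropy term, which is minus the temperature times the change in entropy. This reaction's barrier: 24.2 kcal/mol in electronic energy, 23.0 kcal/mol in free energy; the correction is -1.2 kcal/mol. Over 145 counted reactions of the class: a median of -0.6 kcal/mol, -1.4 kcal/mol to +0.1 kcal/mol for four in five; here it lies inside that range. What to try on a further reaction of the class: take off 0.6 kcal/mol, allow a margin of 0.8 kcal/mol; at least four cases in five stayed inside that. Here: 24.2 kcal/mol less 0.6 kcal/mol leaves 23.6 kcal/mol, against 23.0 kcal/mol computed: 0.6 kcal/mol apart, inside the margin.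

How often such an estimate holds was counted on some computed cases of the class; for further cases it may hold less often.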